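In the reaction `CC[S@:8]([CH2:4][CH3:1])=[N:7]C(=O)c1cccc(C#N)c1>>[CH2:1]=[CH2:4].CC[S:8][NH:7]C(=O)c1cccc(C#N)c1`, the reacting sulfur S8 carries two ethyl groups and is joined by a double bond to N7, and N7 in turn carries an acyl group, a benzoyl unit with a cyano group in the meta position. The step drawn here, read from left to right, is a syn elimination of a sulfilimine over five centres, the nitrogen taking the beta hydrogen, giving an alkene and a sulfenamide. One of the two ethyl groups on S8 supplies the carbons that react: C4 is its methylene carbon, bonded directly to S8, and C1 is its methyl carbon, which bears H1 and two other hydrogens. N7 bears no hydrogen in the reactant, and its neighbours there are S8 and the carbonyl carbon of the acyl group. One bond forms, H1-N7, and two bonds break, H1-C1 and C4-S8. C1-C4, a single bond in the reactant, rises to a double bond, and these two carbons leave as ethene, which carries no substituent. The sulfur-nitrogen bond is drawn double in the reactant and single in the sulfenamide. In that product S8 is bonded to one ethyl group and to N7, whereas N7 is bonded to S8, the former H1 and the carbonyl carbon. All the species of the step are drawn without formal charges. The level is B3LYP-D3(BJ)/def2-SVP throughout, and the kind of energy is electronic; each barrier stands above the reactant at its lowest located minimum; the geometries are those optimised in the gas phase, and a solvent model enters by single-point energies on them. For this step the calculation gives a barrier of 26.7 kcal/mol in the gas phase and of 27.7 kcal/mol in a conductor-like polarizable continuum model of toluene, and the shift is +1.0 kcal/mol. Looking at all 75 counted steps of this class, the median shift of the barrier is +1.7 kcal/mol; eight of ten lie between +0.7 kcal/mol and +2.5 kcal/mol; this step belongs to those counted and lies within that span. As for a further step of this class, the class's rule gives that step's barrier in the conductor-like model of toluene as the one in the gas phase plus 1.7 kcal/mol, in most cases within 1.0 kcal/mol, the farthest that the span runs from its median; the margin tells how well the one medium's barrier can stand in for the other's, nothing on the continuum model's accuracy; more than half of the median shift is margin here (1.0 kcal/mol of 1.7 kcal/mol): the direction carries to a further step, the size much less so. With this step's own numbers the rule reads 26.7 kcal/mol plus 1.7 kcal/mol, or 28.4 kcal/mol; the calculation in the conductor-like model of toluene gives 27.7 kcal/mol; the gap, 0.7 kcal/mol, lies inside the margin; without the 1.7 kcal/mol of the rule the gap is 1.0 kcal/mol.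

How often such an estimate holds was counted on some computed cases of the class; for further cases it may hold less often.

With the geometries unchanged, a better level, ωB97M-V/def2-TZVP, gives this step a gas-phase barrier of 36.9 kcal/mol.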